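`C[C:2](=[O:9])[CH:6]=[C:4]=N`

A methyl group and a carbonyl oxygen, O9, sit on C2, and C2 stands next to C6, where a cumulated chain runs through C4 to a nitrogen, in the step `C[C:2](=[O:9])[CH:6]=[C:4]=N>>[H]/N=[C:4]1\[O:9][C:2](C)=[CH:6]1`. A carbon-oxygen bond forms, a carbon-carbon single bond becomes a double bond, a carbon-carbon double bond becomes a single bond and a carbon-oxygen double bond becomes a single bond: this pattern the step shares with the other members of its class, steps that start from one molecule, all from a public data set, all recomputed alike. For the class it counts which bonds change and which of them share an atom, nothing else in the molecule; no member has more than 9 non-hydrogen atoms. The reactant is an open chain of six non-hydrogen atoms: four carbons, one oxygen and one nitrogen. C2 is a ketone carbon, double-bonded to O9 and single-bonded to C6. C6 carries one hydrogen, and C4 carries double bonds to C6 and to the nitrogen, which bears one hydrogen. Reactant and product are isomers, and neither has a formal charge on any atom. Through C2 and C6, O9 and C4 stand at the two ends of a chain of four atoms, so a bond between them closes a ring. C4-O9 forms. C2-O9 drops to a single bond, C2-C6 rises to a double bond, and C6-C4 drops to a single bond. At the saddle point the reacting atoms form a ring of four atoms. The product is a four-membered ring of three carbons and one oxygen, in which O9 links C2 and C4; C2 keeps the methyl group, and C4 bears the nitrogen by a double bond outside the ring. Both barriers are electronic energies in the gas phase, counted from the minimum at the reactant end of the path, on geometries from B3LYP-D3(BJ)/def2-SVP. -0.5 kcal/mol: by so much this step's barrier moves from B3LYP-D3(BJ)/def2-SVP, 24.5 kcal/mol, to ωB97M-V/def2-TZVP, 24.0 kcal/mol. The 123 steps of its class computed alike show -2.1 kcal/mol in the median for that change, eight of ten between -4.3 kcal/mol and -0.6 kcal/mol: this step lies over the upper end of that span. The class moves by -2.1 kcal/mol in the median, by less than its allowance; on a single step the median may help or not; for a next step computed alike expect the barrier at ωB97M-V/def2-TZVP within 2.2 kcal/mol of its barrier at B3LYP-D3(BJ)/def2-SVP plus the class's median: it held in eight of ten or more of these steps. Left as it stands, this step's 24.5 kcal/mol at B3LYP-D3(BJ)/def2-SVP lies 0.5 kcal/mol from its barrier at ωB97M-V/def2-TZVP; the sum with the median, 22.4 kcal/mol, is 1.6 kcal/mol off, within the allowance; on this step the median added makes the miss larger, not smaller; the allowance is the longer of the span's two sides from the median, so a step beyond the end nearer the median can still lie within the allowance. This step is one of the 123 steps counted.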